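`C/[N:3]=[C:1](\C)[C:9](C)(O)[C:6](=O)O`

N3 carries a methyl group and is double-bonded to C1. C1 carries a methyl group as well and is joined to C9. C9 is the busy carbon: it holds a methyl group, a hydroxyl group and the carboxylic acid group, attached through C6. The reaction as drawn is `C/[N:3]=[C:1](\C)[C:9](C)(O)[C:6](=O)O>>C[N:3]([C:6](=O)O)/[C:1](C)=[C:9](\C)O`.

Reading one side against the other, the carboxylic acid group moves from C9 to N3, while the hydroxyl group stays where it was. C6-C9 breaks and N3-C6 forms, C1-C9 rises to a double bond, and N3-C1 drops to a single bond. At the saddle point the reacting atoms N3, C1, C9 and C6 form a ring of four atoms.

The saddle point and the minima on both sides were optimised at B3LYP-D3(BJ)/def2-SVP, in gas phase, and the other two levels are single points on those geometries. How high is the barrier for this shift at each level? How far apart do the numbers lie? And what happens to the reaction energy?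

What follows is electronic energy at B3LYP-D3(BJ)/def2-SVP in the gas phase wherever nothing else is named, with each barrier counted from the minimum at the reactant end of the path. For the shift of the acid group, the calculation gives a 47.9 kcal/mol barrier in electronic energy above the minimum at the reactant end of the path at B3LYP-D3(BJ)/def2-SVP in the gas phase. The next single point returns a 47.8 kcal/mol barrier in electronic energy above the minimum at the reactant end of the path at B3LYP/def2-SVP//B3LYP-D3(BJ)/def2-SVP in the gas phase. The remaining one returns a 51.6 kcal/mol barrier in electronic energy above the minimum at the reactant end of the path at M06-2X/def2-TZVP//B3LYP-D3(BJ)/def2-SVP in the gas phase.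

Now the two ends of the path, in the same order of levels. The optimised structures have a reaction energy in electronic energy between the minima at the two ends of the path at B3LYP-D3(BJ)/def2-SVP in the gas phase that comes to -7.9 kcal/mol. Next comes a reaction energy in electronic energy between the minima at the two ends of the path at B3LYP/def2-SVP//B3LYP-D3(BJ)/def2-SVP in the gas phase that comes to -7.8 kcal/mol. Then comes a reaction energy in electronic energy between the minima at the two ends of the path at M06-2X/def2-TZVP//B3LYP-D3(BJ)/def2-SVP in the gas phase that comes to -6.4 kcal/mol.

Back to the barrier, to see how far each single point lies from the level of the geometry. Taking the levels in that same order, set against B3LYP-D3(BJ)/def2-SVP, B3LYP/def2-SVP//B3LYP-D3(BJ)/def2-SVP moves the barrier, counted from the minimum at the reactant end of the path, by 0.2 kcal/mol, which counts as about the same, both in electronic energy in the gas phase. For the remaining level, set against B3LYP-D3(BJ)/def2-SVP, M06-2X/def2-TZVP//B3LYP-D3(BJ)/def2-SVP raises the barrier, counted from the minimum at the reactant end of the path, by 3.7 kcal/mol, both in electronic energy in the gas phase.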